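`c1ccc([N-:4][N+:3]#[CH:9])cc1.FC(F)(F)OC[C:2]#[CH:5]`

Two bonds have to be made in this step, C9-C5 and N4-C2, and the step as drawn is `c1ccc([N-:4][N+:3]#[CH:9])cc1.FC(F)(F)OC[C:2]#[CH:5]>>FC(F)(F)OC[c:2]1[n:4](-c2ccccc2)[n:3][cH:9][cH:5]1`. As drawn, from left to right, this step is a 1,3-dipolar cycloaddition of a nitrile imine to an alkyne. One reactant is `[CH:9]#[N+:3][N-:4]c1ccccc1`, built on a chain of three heavy atoms: C9, N3 and N4. C9 carries one hydrogen and a triple bond to N3. N3 carries the formal positive charge, and N4 carries the formal negative charge and a phenyl ring. The other reactant is `[CH:5]#[C:2]COC(F)(F)F`, with a triple bond between C5 and C2. C5 is the terminal carbon of the alkyne and bears one hydrogen. C2 bears a methylene group, and an oxygen links that methylene group to a trifluoromethyl group. The product side holds one molecule, `FC(F)(F)OC[c:2]1[cH:5][cH:9][n:3][n:4]1-c1ccccc1`, a pyrazole with no formal charges. Its five ring atoms run C2, N4, N3, C9, C5 and back to C2. The new bond C9-C5 joins the carbon end of the nitrile imine to the terminal carbon of the alkyne. The new bond N4-C2 joins the nitrogen that bears the phenyl ring to the alkyne carbon that bears the methylene group. The phenyl ring and the methylene group therefore stand on neighbouring ring atoms. No bond is drawn as breaking: C9-N3 and C5-C2 are triple bonds in the reactants and ring bonds in the product. Only the level of the energy changes: the geometries are those of B3LYP-D3(BJ)/def2-SVP; by reaction energy is meant the difference between the separate, relaxed molecules of the two sides; the comparison is of electronic energies in the gas phase. For this step the calculation gives a reaction energy of -111.0 kcal/mol at B3LYP-D3(BJ)/def2-SVP and of -103.1 kcal/mol at B3LYP-D3(BJ)/def2-TZVP: a shift of +7.9 kcal/mol. Over 384 counted steps of this class, the median shift is +8.7 kcal/mol, with eight of ten between +7.9 kcal/mol and +10.2 kcal/mol; this step, one of those counted, lies at the lower end of that span. For a further step of this class, its reaction energy at B3LYP-D3(BJ)/def2-SVP plus 8.7 kcal/mol stands for the one at B3LYP-D3(BJ)/def2-TZVP, allowing 1.5 kcal/mol, as far as that span reaches from the median; what the margin covers is the shift's spread among the counted steps, not the error of either level. On this step: -111.0 kcal/mol plus 8.7 kcal/mol gives -102.3 kcal/mol, where B3LYP-D3(BJ)/def2-TZVP gives -103.1 kcal/mol; the difference, 0.8 kcal/mol, is inside the margin.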